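Start with the drawing in front of you: `C[C:8](=[O:5])[C:10](C(F)(F)F)=[C:7]=[O:3].C[C:9]#[CH:4]>>C[c:8]1[o:5][c:9](C)[cH:4][c:7](=[O:3])[c:10]1C(F)(F)F`. On the right stands `C[C:9]#[CH:4]`, with a methyl group on C9 and a hydrogen on C4, and a triple bond joining those two carbons. Replace that methyl group with a methoxy group and you have `CO[C:9]#[CH:4]`. The partner on the left, `C[C:8](=[O:5])[C:10](C(F)(F)F)=[C:7]=[O:3]`, is common to both reactions: C8 carries a methyl group and the oxygen O5, C10 carries a trifluoromethyl group, and C7 carries the oxygen O3.

Which bonds must form? You can read off two: O5-C9 and C7-C4. The product of the methyl member, `Cc1cc(=O)c(C(F)(F)F)c(C)o1`, holds a six-membered ring, and the methoxy member ends in `COc1cc(=O)c(C(F)(F)F)c(C)o1`, with the same ring.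

Now, where does the change sit? The varied group stands directly on C9, an atom that gains a bond, and C4 is its neighbour. That leaves you with two open questions. What happens to the barrier? And what happens to each new bond at the transition state?

Take the barrier. Energies are given in electronic energy at ωB97M-V/def2-TZVP//B3LYP-D3(BJ)/def2-SVP in the gas phase, unless something else is named, and a barrier is counted from the separated molecules. In the calculation, from the methyl member to the methoxy member the barrier in electronic energy above the separated molecules at ωB97M-V/def2-TZVP//B3LYP-D3(BJ)/def2-SVP in the gas phase goes down by 9.7 kcal/mol, from 19.1 kcal/mol to 9.4 kcal/mol.

Now look inside the two transition states. Bond orders are Wiberg bond orders in the IAO basis, at B3LYP-D3(BJ)/def2-SVP. Begin with O5-C9, the bond that ends on the carbon carrying the varied group. How far has it come? Here, the share of its change in bond order that O5-C9 has made at the transition state of the methoxy member, 2%, is smaller than that at the transition state of the methyl member, 10%. Then turn to C7-C4, the bond that ends on the neighbouring carbon. For this bond, the share of its change in bond order that C7-C4 has made at the transition state of the methoxy member, 27%, is smaller than that at the transition state of the methyl member, 37%.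

Which bond is further along within each member? Computed for the methyl case, at the transition state of the methyl member, O5-C9 is less advanced than C7-C4. The methoxy case reads alike: at the transition state of the methoxy member, O5-C9 is less advanced than C7-C4.

What about the pair of bonds as a whole? Across both, the mean share of their change in bond order that the two forming bonds have made at the transition state of the methyl member, 23%, is larger than that at the transition state of the methoxy member, 15%. Where on the path do these saddle points stand? For the pair of reactions, the transition state is early in both members.

How evenly do the two bonds change? You can see that in one number per member: the synchronicity at the transition state of the methyl member, 0.42, is larger than that at the transition state of the methoxy member, 0.16.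

And where does the step end, once the ring is closed? Compare the two ends of the path: the reaction energy in electronic energy between the separate, relaxed molecules of the two sides at ωB97M-V/def2-TZVP//B3LYP-D3(BJ)/def2-SVP in the gas phase for the methyl member, -57.1 kcal/mol, is higher than that for the methoxy member, -68.0 kcal/mol.

To close, look at the barrier once again, now from the geometry's own functional: the barrier in electronic energy above the separated molecules at B3LYP-D3(BJ)/def2-SVP in the gas phase for the methyl member, 12.0 kcal/mol, is higher than that for the methoxy member, 2.9 kcal/mol.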